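How far can we move the barrier of one cycloaddition by changing only the fluorinated group on the alkyne?

Let us put the trifluoromethoxy member on the board: `COc1ccc([CH:5]=[N+:4]=[N-:7])cc1.FC(F)(F)OC[C:8]#[CH:1]>>COc1ccc([C@@H:5]2[N:4]=[N:7][CH:1]=[C:8]2COC(F)(F)F)cc1`. All four members start from the same molecule, `COc1ccc([CH:5]=[N+:4]=[N-:7])cc1`, and its reacting ends are C5, the carbon bearing the methoxyphenyl ring, and N7, the terminal nitrogen. On the alkyne, C8 and C1 are the two carbons of the triple bond. Two bonds form, C5-C8 and N7-C1, and the atoms C5, N4, N7, C1 and C8 make up a ring of five atoms at the transition state. As drawn, C5-N4 drops to a single bond and C8-C1 drops to a double bond.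

What differs between the members? The other three alkynes are `[CH:1]#[C:8]CF`, `[CH:1]#[C:8]CC(F)F` and `[CH:1]#[C:8]CC(F)(F)F`. C1 carries its hydrogen in every member, and the variation sits on C8, behind a methylene that all four share. C8 ends up bonded to C5, so the varied group lands on the ring carbon next to the one bearing the methoxyphenyl ring. We can sort the members by what that methylene carries: an oxygen in the trifluoromethoxy member, a fluorine in the fluoro member, and a carbon with fluorines on it in the difluoromethyl and trifluoromethyl members. That gives us two pairs.

How high are the barriers in each pair? Unless something else is named, barriers are counted from the separated molecules and given in electronic energy, in the gas phase, at ωB97M-V/def2-TZVP//B3LYP-D3(BJ)/def2-SVP. Take the pair with oxygen or fluorine on the methylene: the barrier in electronic energy above the separated molecules at ωB97M-V/def2-TZVP//B3LYP-D3(BJ)/def2-SVP in the gas phase for the trifluoromethoxy member, 12.8 kcal/mol, and that for the fluoro member, 13.3 kcal/mol, are about the same. In the pair with carbon on the methylene, the barrier in electronic energy above the separated molecules at ωB97M-V/def2-TZVP//B3LYP-D3(BJ)/def2-SVP in the gas phase for the difluoromethyl member, 14.8 kcal/mol, and that for the trifluoromethyl member, 13.9 kcal/mol, are about the same. Over all four, the calculation gives a range of 2.0 kcal/mol between the lowest and the highest value of the barrier in electronic energy above the separated molecules at ωB97M-V/def2-TZVP//B3LYP-D3(BJ)/def2-SVP in the gas phase in the series.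

What else changes from member to member? Let us take one quantity at a time, starting with the reaction energies. We begin with a reaction energy for the trifluoromethoxy member of -56.4 kcal/mol in electronic energy between the separate, relaxed molecules of the two sides at ωB97M-V/def2-TZVP//B3LYP-D3(BJ)/def2-SVP in the gas phase. Beside it we write a reaction energy for the fluoro member of -55.8 kcal/mol in electronic energy between the separate, relaxed molecules of the two sides at ωB97M-V/def2-TZVP//B3LYP-D3(BJ)/def2-SVP in the gas phase. The other pair brings a reaction energy for the difluoromethyl member of -55.1 kcal/mol in electronic energy between the separate, relaxed molecules of the two sides at ωB97M-V/def2-TZVP//B3LYP-D3(BJ)/def2-SVP in the gas phase. Then comes a reaction energy for the trifluoromethyl member of -55.6 kcal/mol in electronic energy between the separate, relaxed molecules of the two sides at ωB97M-V/def2-TZVP//B3LYP-D3(BJ)/def2-SVP in the gas phase.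

And the two forming bonds at the saddle point? The optimised structures have C5-C8 at 2.29 Å and N7-C1 at 2.23 Å at the transition state of the trifluoromethoxy member, and C5-C8 at 2.29 Å and N7-C1 at 2.23 Å at the transition state of the fluoro member. In the other pair we see C5-C8 at 2.27 Å and N7-C1 at 2.25 Å at the transition state of the difluoromethyl member, and C5-C8 at 2.28 Å and N7-C1 at 2.25 Å at the transition state of the trifluoromethyl member.

How evenly do those two bonds change? By bond order is meant the Wiberg bond order in the IAO basis, by charge the IAO charge, at B3LYP-D3(BJ)/def2-SVP. Our board now carries a synchronicity of 0.98 at the transition state of the trifluoromethoxy member, and a synchronicity of 0.98 at the transition state of the fluoro member. Under the other pair we write a synchronicity of 0.95 at the transition state of the difluoromethyl member, and a synchronicity of 0.95 at the transition state of the trifluoromethyl member. Which of the two new bonds has come further in the trifluoromethyl member? At the transition state of the trifluoromethyl member, C5-C8 and N7-C1 are about equally far along.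

Where on the path do these saddle points stand? The transition state is early in all four members. The two forming bonds have made 27% of their change in bond order on average at the transition state of the trifluoromethoxy member, and the two forming bonds have made 27% of their change in bond order on average at the transition state of the trifluoromethyl member.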